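`CO[C:3]1=[C:2](C(C)(C)C)[CH2:1][S:5](=O)(=O)[CH2:6]1`

Which of the bonds C1-S5, C6-S5, C1-C2, C3-C6 and C2-C3 have to be broken or made in `CO[C:3]1=[C:2](C(C)(C)C)[CH2:1][S:5](=O)(=O)[CH2:6]1>>CO[C:3]([C:2](C(C)(C)C)=[CH2:1])=[CH2:6].O=[S:5]=O`?

The step drawn here, read from left to right, is a cheletropic loss of sulfur dioxide from a 3-sulfolene to a diene.

What is the molecule on the left? The reactant `CO[C:3]1=[C:2](C(C)(C)C)[CH2:1][S:5](=O)(=O)[CH2:6]1` is a five-membered ring of four carbons and one sulfur. The sulfur, S5, carries two oxygens.

Which bonds are gone on the right? C1-S5 and C6-S5 break, and S5 ends with its two oxygens as sulfur dioxide, `O=S=O`.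

What do the carbons become? The second product is the open-chain diene `CO[C:3]([C:2](C(C)(C)C)=[CH2:1])=[CH2:6]`. C1-C2 rises to a double bond, C3-C6 rises to a double bond, and C2-C3 drops to a single bond. No bond joins two atoms that were unbonded in the reactant.

What sits at the reacting atoms? C1 and C6 are both methylene carbons, each with two hydrogens, and they become the two methylene ends of the diene. C2 bears a tert-butyl group and C3 a methoxy group. The two bonds to sulfur are therefore unlike as drawn: C1-S5 starts from the carbon next to the tert-butyl carbon, and C6-S5 from the carbon next to the methoxy carbon.

The level is B3LYP-D3(BJ)/def2-SVP in the gas phase, for geometries and harmonic frequencies too; both reaction energies are differences between the separate, relaxed molecules of the two sides, product side less reactant side; throughout this class one molecule becomes two. This step's reaction energy: 6.8 kcal/mol in electronic energy, 3.5 kcal/mol with zero-point energy; the correction is -3.3 kcal/mol. Every vibration keeps some energy even at absolute zero, its zero-point energy; one molecule ends as two, so some vibrations have turned into free motion, and the product side holds less zero-point energy. Over 8,144 computed steps of every class in which one molecule becomes two (up to 24 non-hydrogen atoms), -3.8 kcal/mol is the median correction, and from -5.0 kcal/mol to -2.4 kcal/mol lie four in five; a step of an unknown class can go by this: take 3.8 kcal/mol off its electronic reaction energy, give or take 1.4 kcal/mol. For the 493 steps counted in this class alone the correction has a median of -3.5 kcal/mol and spans -3.8 kcal/mol to -3.2 kcal/mol in four cases of five; this step's own correction lies inside that range. For a further step of the class: take 3.5 kcal/mol off its electronic reaction energy to obtain the one with zero-point energy; margin 0.3 kcal/mol (how far that range reaches from its median); neither margin says how accurate a reaction energy is at this level: each measures the spread of the correction. For this step the count of molecules alone leads to 3.0 kcal/mol, the calculation to 3.5 kcal/mol: a gap of 0.5 kcal/mol, inside the count's margin of 1.4 kcal/mol. With the class's median instead, 6.8 kcal/mol less 3.5 kcal/mol makes 3.3 kcal/mol, 0.2 kcal/mol away from the computed 3.5 kcal/mol, inside the class's margin of 0.3 kcal/mol; on this step the class's rule is the closer of the two. The def2-SVP basis is too small for the bonds of oxidised sulfur. On the same geometries the more reliable ωB97M-V/def2-TZVP gives this step an electronic reaction energy of +15.5 kcal/mol.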